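The bonds to be made and broken are named by the labels of `c1ccc([C:3]2=[CH:4][CH2:1]C[CH2:8]2)cc1>>c1ccc([C:3]2=[CH:8]C[CH:1]=[CH:4]2)cc1.[H][H]`: H8-H1 forms, while C8-H8 and C1-H1 break. As drawn, from left to right, this step is a loss of dihydrogen from a five-membered ring (a 1,4-elimination across the ring). The reactant is a cyclopentene ring with one phenyl group as its sole substituent. That group stands on C3, and C3 is joined by a double bond to C4, a ring carbon with one hydrogen. C4 is bonded to C1, and C3 is bonded to C8 on its other side. C1 and C8 are both methylene carbons: each carries two hydrogens, H1 being one of the pair on C1 and H8 one of the pair on C8. An unlabelled methylene carbon links C1 to C8 and closes the ring. One of the products is dihydrogen, a molecule of H8 and H1 alone. The other is a phenylcyclopentadiene, `[CH:1]1=[CH:4][C:3](c2ccccc2)=[CH:8]C1`, whose ring holds two double bonds. C8-C3 rises to a double bond, C4-C1 rises to a double bond, and C3-C4 drops to a single bond, the link between those two double bonds. C1 and C8 each end with one hydrogen. Each reaction energy is taken between the separate, relaxed molecules of the two sides; both levels are run on one set of geometries, from B3LYP-D3(BJ)/def2-SVP; all energies are electronic energies in the gas phase. For this step the calculation gives a reaction energy of 31.8 kcal/mol at B3LYP/def2-SVP and of 33.3 kcal/mol at B3LYP-D3(BJ)/def2-SVP: a shift of +1.5 kcal/mol. Over 210 counted steps of this class, the same change of level shifts the reaction energy by +1.7 kcal/mol in the median, by +1.4 kcal/mol to +2.1 kcal/mol in eight of ten; this step is among those counted and lies inside that span. Given a further step of the class, the class's rule gives that step's reaction energy at B3LYP-D3(BJ)/def2-SVP as the one at B3LYP/def2-SVP plus 1.7 kcal/mol, with a margin of 0.4 kcal/mol, that span's farthest reach from its median; what the margin covers is the shift's spread among the counted steps, not the error of either level. Worked on this step, 31.8 kcal/mol plus 1.7 kcal/mol makes 33.5 kcal/mol, where B3LYP-D3(BJ)/def2-SVP gives 33.3 kcal/mol; the two values lie 0.2 kcal/mol apart, inside the margin.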